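`C/[C:9]([CH:10]=[CH2:4])=[CH:5]/[CH:1]=[CH:11]\[CH3:2]>>C[C:9](=[CH:10]/[CH3:4])/[CH:5]=[CH:1]\[CH:11]=[CH2:2]`

`Oc1ccc(/[C:9]([CH:10]=[CH2:4])=[CH:5]/[CH:1]=[CH:11]\[CH3:2])cc1>>Oc1ccc([C:9](=[CH:10]/[CH3:4])/[CH:5]=[CH:1]\[CH:11]=[CH2:2])cc1`

The pair shown is made of two reactions of a single class: each time, from left to right as drawn, a [1,7]-sigmatropic hydrogen shift.

The methyl member and the 4-hydroxyphenyl member share one open chain of seven carbon atoms, running C2, C11, C1, C5, C9, C10, C4. On the left-hand side of each reaction, this chain holds three double bonds, C11-C1, C5-C9 and C10-C4; its end carbon C2 is saturated and carries H2, and C4 is a methylene end. On the right-hand side, C4 is the saturated end carrying the former H2, and C2 is a methylene end. The H2-C4 bond forms and the H2-C2 bond breaks. C2-C11, C1-C5 and C9-C10 each rise to a double bond, and C11-C1, C5-C9 and C10-C4 each drop to a single bond. The one group that is changed stands on C9 on both sides: a methyl group in the methyl member, a 4-hydroxyphenyl group in the 4-hydroxyphenyl member. C9 is itself an atom whose bonds change, as the atom shared by C5-C9 and C9-C10. The two atoms that exchange H2 lie further off: C4 at two bonds from C9 and C2 at four bonds from C9.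

Both reaction energies are defined alike: the difference between the reactant and the product, each at its lowest located minimum, with the left-hand side subtracted; reaction energies are ranked with their signs, the more negative being the lower, and not ranked at 1.0 kcal/mol or less apart; reactants and products keep the structures optimised at B3LYP-D3(BJ)/def2-SVP, at whichever level their energy is computed; neither the kind of energy nor the medium changes: each number is an electronic reaction energy in the gas phase.

For the reaction energy at B3LYP/def2-SVP the calculation returns 3.3 kcal/mol for the methyl member and 2.8 kcal/mol for the 4-hydroxyphenyl member: a difference of 0.5 kcal/mol, too close to call.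

The reaction energies at B3LYP-D3(BJ)/def2-SVP are 3.1 kcal/mol (the methyl member) and 1.6 kcal/mol (the 4-hydroxyphenyl member); the difference comes to 1.5 kcal/mol, and the lower value belongs to the 4-hydroxyphenyl member.

Run the 4-hydroxyphenyl member's reaction forwards and the methyl member's backwards, on paper: the energy of that exchange is the 4-hydroxyphenyl member's reaction energy less the methyl member's.

As the level changes, the methyl member's reaction energy shifts by -0.2 kcal/mol, the 4-hydroxyphenyl member's by -1.2 kcal/mol; the difference reads -0.5 kcal/mol at B3LYP/def2-SVP and -1.5 kcal/mol at B3LYP-D3(BJ)/def2-SVP and so changes by 1.0 kcal/mol.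

For 164 counted pairs from 66 reactions of the class, a pair's difference changes by a median of 0.3 kcal/mol, against 1.1 kcal/mol for a reaction energy alone, both as sizes; in eight pairs out of ten the change is 0.7 kcal/mol or less; of 92 pairs with a lower member at B3LYP/def2-SVP, that member is still the lower at B3LYP-D3(BJ)/def2-SVP in 82, the other one in none, and the call is too close in 10; the pairs counted for the class include this pair.

For a pair of the class that was not counted, the difference at B3LYP/def2-SVP serves as the estimate at B3LYP-D3(BJ)/def2-SVP, to within 0.7 kcal/mol eight times out of ten; the ranking is kept in 82 of 92 ranked pairs; a difference changes by 0.3 kcal/mol in the median, a reaction energy on its own shifts by 1.1 kcal/mol: at least twice as much; the accuracy of either level is not what these counts test.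

Carried over unchanged, this pair's difference would be off by 1.0 kcal/mol, outside the 0.7 kcal/mol allowed; no ranking can be given at B3LYP/def2-SVP; at B3LYP-D3(BJ)/def2-SVP the 4-hydroxyphenyl member is the lower.

How often such an estimate holds was counted on some computed cases of the class; for further cases it may hold less often.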